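What can be read off the drawing before any energy is asked for? The reactant `O=[N+]([O-])c1c[cH:6][cH:11][cH:8][c:5]1[O:1][CH2:10][CH:7]=[CH2:3]` is a benzene ring whose carbon C5 bears the ether oxygen O1. On one side of C5 sits the carbon with the nitro group, on the other side C8, which carries only a hydrogen. O1 holds an allyl chain that runs from C10 through C7 to the terminal methylene C3. In the product `O=[N+]([O-])C1=C[CH:6]=[CH:11][C@H:8]([CH2:3][CH:7]=[CH2:10])[C:5]1=[O:1]` the chain has turned end for end. The bond C8-C3 forms, the bond O1-C10 breaks, C7-C3 drops to a single bond, and C5-O1 and C7-C10 rise to double bonds. Six atoms, O1, C5, C8, C3, C7 and C10, make up the ring at the saddle point, and its shape is a boat. C8 ends with four single bonds, so the benzene ring as drawn is gone.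

What would one say about the energies from this alone? The forecaster reasoned that giving up the benzene ring should make the climb steeper than for an open-chain allyl vinyl ether. It thought that the new carbonyl group would roughly pay for that loss, so that the step should end slightly above its start. In the forecaster's view the nitro group would steady the reactant through its link with the ether oxygen, and that this help would vanish in the dienone. The forecaster argued that the nitro group should also slow the attack of C8 on C3. The forecaster judged that a boat should lie above a chair.

Which number is meant by the barrier? A convention has to be fixed: unless something else is named, an energy here is an electronic energy at ωB97M-V/def2-TZVP on geometries from B3LYP-D3(BJ)/def2-SVP in the gas phase, and a barrier is counted from the reactant at its lowest located minimum. On that footing the saddle point stands at a 44.0 kcal/mol barrier in electronic energy above the reactant at its lowest located minimum at ωB97M-V/def2-TZVP//B3LYP-D3(BJ)/def2-SVP in the gas phase. The blind forecast of 38.0 kcal/mol for the barrier in electronic energy above the reactant at its lowest located minimum at ωB97M-V/def2-TZVP//B3LYP-D3(BJ)/def2-SVP in the gas phase came out 6.0 kcal/mol too low. As for the end of the step, the blind forecast of 3.0 kcal/mol for the reaction energy in electronic energy between the separate, relaxed molecules of the two sides at ωB97M-V/def2-TZVP//B3LYP-D3(BJ)/def2-SVP in the gas phase came out 8.0 kcal/mol too low.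

Is the zero of the count settled? Followed back from the saddle point, the path ends in a minimum of its own, and from there the calculation has a 43.3 kcal/mol barrier in electronic energy above the minimum at the reactant end of the path at ωB97M-V/def2-TZVP//B3LYP-D3(BJ)/def2-SVP in the gas phase.

What else enters besides the bare electronic energy? With the vibrations at rest, going from electronic energy to electronic energy with zero-point energy at B3LYP-D3(BJ)/def2-SVP in the gas phase lowers the barrier, counted from the reactant at its lowest located minimum, by 2.0 kcal/mol. One kind further on, going from electronic energy to enthalpy at B3LYP-D3(BJ)/def2-SVP in the gas phase lowers the barrier, counted from the reactant at its lowest located minimum, by 2.1 kcal/mol. Next comes the free energy, and with the harmonic treatment the result is a 42.2 kcal/mol barrier in free energy (harmonic, 1 atm) above the reactant at its lowest located minimum at ωB97M-V/def2-TZVP//B3LYP-D3(BJ)/def2-SVP in the gas phase. The free energy of activation is the difference in free energy between the saddle point and the chosen starting point, and it is the quantity that enters a rate expression. How are the softest vibrations handled, and does the answer depend on it? The alternative treatment yields a 42.2 kcal/mol barrier in free energy (low modes after Grimme, 1 atm) above the reactant at its lowest located minimum at ωB97M-V/def2-TZVP//B3LYP-D3(BJ)/def2-SVP in the gas phase. And the standard state? For the other one the climb comes out as a 42.2 kcal/mol barrier in free energy (low modes after Grimme, 1 M) above the reactant at its lowest located minimum at ωB97M-V/def2-TZVP//B3LYP-D3(BJ)/def2-SVP in the gas phase.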